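`O=[C:3]1[O:2][C@@H:9]2[CH:4]=[CH:8][C@@:10]1(F)[CH:11]=[C:7]2C1CC1>>O=[C:3]=[O:2].F[c:10]1[cH:8][cH:4][cH:9][c:7](C2CC2)[cH:11]1`

`O=[C:3]1[O:2][C@@H:9]2[CH:4]=[CH:8][C@@:10]1(F)[CH:11]=[CH:7]2>>O=[C:3]=[O:2].F[c:10]1[cH:8][cH:4][cH:9][cH:7][cH:11]1`

Each of the two reactions drawn here, read from left to right, is a retro-Diels-Alder loss of carbon dioxide from the bicyclic adduct of a 2-pyrone and an alkyne.

The frame is the same in the cyclopropyl member and the hydrogen member: a six-membered carbon ring, running C9, C4, C8, C10, C11, C7, with a lactone bridge across it from C9 to C10. The carbonyl carbon C3 is bonded to C10, and the ring oxygen O2 is bonded to C9. Fluorine sits on the bridgehead C10, and the other bridgehead, C9, carries a hydrogen. Two bonds break in both reactions: C10-C3 and C9-O2. No new link joins atoms that were apart. The bridge leaves as carbon dioxide, in which O2-C3 rises to a double bond. The carbon ring stays behind as a benzene ring with its fluorine on C10. The one change is the group on C7: a cyclopropyl ring in the cyclopropyl member, a hydrogen in the hydrogen member. C7 is neither of the two bridgeheads. It stands next to C9, which loses O2, and it is linked to C10 through C11. Besides carbon dioxide, the hydrogen member gives fluorobenzene. The cyclopropyl member gives a fluorobenzene with the cyclopropyl ring on C7, so that C11 stands between the two substituted ring carbons.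

At 1.0 kcal/mol or less a gap counts as too close to call; the two barriers have the same kind of zero: the reactant at its lowest located minimum; the level and the medium stay the same throughout: B3LYP-D3(BJ)/def2-SVP, in the gas phase; both kinds of energy rest on the geometries computed at B3LYP-D3(BJ)/def2-SVP, and the harmonic frequencies are computed there too; for the free energies every molecule counts as an ideal gas at 1 atm and 298.15 K.

The barriers in electronic energy are 14.3 kcal/mol for the cyclopropyl member and 13.1 kcal/mol for the hydrogen member: the hydrogen member has the lower barrier, by 1.2 kcal/mol.

For the cyclopropyl member the barrier in free energy is 12.4 kcal/mol, for the hydrogen member it is 11.4 kcal/mol: 1.0 kcal/mol apart, and so too close to call.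

With the change of the kind of energy the cyclopropyl member's barrier moves by -1.9 kcal/mol and the hydrogen member's by -1.7 kcal/mol; the gap, the hydrogen member's barrier less the cyclopropyl member's, goes from -1.2 kcal/mol to -1.0 kcal/mol: a move of 0.2 kcal/mol.

With 329 pairs of 247 reactions of this class counted, a single barrier moves by a median of 1.9 kcal/mol, the gap of a pair by a median of 0.2 kcal/mol, signs left aside; eight of ten gaps stay within 0.4 kcal/mol; the order that is called in electronic energy, in 129 pairs, stands in free energy in 103, is turned round in none and is too close to call in 26; this pair is among those counted.

For a further pair of this class, what the gap is in electronic energy serves as the estimate in free energy, and eight of ten stay within 0.4 kcal/mol of that; a single barrier is another matter: its median move, 1.9 kcal/mol, is at least twice the gap's, 0.2 kcal/mol; none of these numbers says how accurate the harmonic treatment is.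

Here the gap moves by 0.2 kcal/mol, which is within the allowance of 0.4 kcal/mol; and the order that is called in electronic energy cannot be called in free energy.

How often such an estimate holds was counted on some computed cases of the class; for further cases it may hold less often.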